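What sits on and next to the reacting atoms? The drawing answers that: `O=[C:2]=[CH:7]F.C1[CH:1]=[CH:4]1>>O=[C:2]1[C@H:7](F)[C@H:4]2C[C@@H:1]12`.

The step drawn here, read from left to right, is a [2+2] cycloaddition of a ketene with an alkene to a cyclobutanone.

What does each molecule bring? In the ketene, C2 carries the oxygen through a double bond and is double-bonded to C7, and C7 bears one fluorine and one hydrogen. The alkene is cyclopropene: C1 and C4 each carry one hydrogen, and both are joined to the same methylene carbon.

Which bonds change? C7-C4 forms, joining the fluorine-bearing carbon to one alkene carbon. C2-C1 forms, joining the carbonyl carbon to the other. C7-C2 drops to a single bond, and C1-C4 drops to a single bond.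

What is the product? C2, C7, C4 and C1 make up a four-membered ring, a ketone at C2. C1 and C4 also belong to a three-membered ring with the methylene carbon. C7, C4 and C1 are drawn as stereocentres.

The structures are the gas-phase ones throughout, and a solvent model is laid on them in single-point calculations; as its zero a barrier has the separated molecules; one level serves throughout, B3LYP-D3(BJ)/def2-SVP, and the energies are electronic.

The barrier of this step is 4.7 kcal/mol in the gas phase, 2.5 kcal/mol in a conductor-like polarizable continuum model of acetonitrile; that makes a shift of -2.2 kcal/mol.

Among the steps counted for the class, 72 in all, the same change of medium shifts the barrier by -3.5 kcal/mol in the median, and by -5.8 kcal/mol to -1.8 kcal/mol in eight of ten; this step is one of the counted; it lies within that span.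

Should a further step of the class come up, take 3.5 kcal/mol off its barrier in the gas phase to estimate the one in the conductor-like model of acetonitrile; that estimate has a margin of 2.3 kcal/mol, the farthest that the span runs from its median; the margin takes up the spread of the shift: how near a continuum model comes to a real solvent is another matter; more than half of the median shift is margin here (2.3 kcal/mol of 3.5 kcal/mol): the direction carries to a further step, the size much less so.

With this step's own numbers the rule reads 4.7 kcal/mol less 3.5 kcal/mol, or 1.2 kcal/mol; in the conductor-like model of acetonitrile the calculation finds 2.5 kcal/mol; the gap, 1.3 kcal/mol, lies inside the margin; had nothing been taken off, 2.2 kcal/mol would lie between the two.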